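Start with the drawing: `CS/[CH:6]=[CH:5]/[CH:8]=[CH2:7].FC(F)[CH:2]=[O:4]>>CS[C@@H:6]1[CH:5]=[CH:8][CH2:7][O:4][C@@H:2]1C(F)F`. A methylthio group sits on C6, one end of the diene chain, and the other end, C7, is a bare methylene end. On the aldehyde, C2 carries a difluoromethyl group and is double-bonded to O4. The step drawn here, read from left to right, is a hetero-Diels-Alder reaction of a diene with a heterodienophile. Two bonds form, C6-C2 and C7-O4, and the product holds a six-membered ring with O4 in it. C2-O4 drops to a single bond, C6-C5 and C8-C7 each drop to a single bond, and C5-C8 gains double-bond character.

The forecaster reasoned that the sulfur lone pair and the fluorines on the aldehyde would both bring the barrier down somewhat. It reasoned that a polar transition state with no solvent around it would keep the barrier from falling further. The forecaster reasoned that closing the ring would release energy, but that the loss of the strong carbonyl double bond would release less of it than an all-carbon ring closure.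

How high is the climb? What follows is electronic energy at ωB97M-V/def2-TZVP on geometries from B3LYP-D3(BJ)/def2-SVP in the gas phase, with each barrier counted from the separated molecules, wherever nothing else is named. The step faces a barrier that comes to 21.9 kcal/mol above the separated molecules, in electronic energy at ωB97M-V/def2-TZVP//B3LYP-D3(BJ)/def2-SVP in the gas phase. The blind forecast of 18.0 kcal/mol for the barrier in electronic energy above the separated molecules at ωB97M-V/def2-TZVP//B3LYP-D3(BJ)/def2-SVP in the gas phase came out 3.9 kcal/mol too low.

Now the vibrations come in, one term at a time. Next comes a barrier that comes to 24.6 kcal/mol above the separated molecules, in electronic energy with zero-point energy at ωB97M-V/def2-TZVP//B3LYP-D3(BJ)/def2-SVP in the gas phase. The enthalpy of activation is the climb in heat content from the starting point to the saddle point, which adds zero-point energy, thermal energy and the pressure-volume term to the electronic energy. On that scale the step shows a barrier that comes to 23.2 kcal/mol above the separated molecules, in enthalpy at ωB97M-V/def2-TZVP//B3LYP-D3(BJ)/def2-SVP in the gas phase. Free energy gives a barrier that comes to 39.6 kcal/mol above the separated molecules, in free energy (harmonic, 1 atm) at ωB97M-V/def2-TZVP//B3LYP-D3(BJ)/def2-SVP in the gas phase. A separate treatment of the low modes gives a barrier that comes to 39.4 kcal/mol above the separated molecules, in free energy (low modes after Grimme, 1 atm) at ωB97M-V/def2-TZVP//B3LYP-D3(BJ)/def2-SVP in the gas phase. The other standard state gives a barrier that comes to 37.7 kcal/mol above the separated molecules, in free energy (harmonic, 1 M) at ωB97M-V/def2-TZVP//B3LYP-D3(BJ)/def2-SVP in the gas phase. With both changes in place, the step shows a barrier that comes to 37.5 kcal/mol above the separated molecules, in free energy (low modes after Grimme, 1 M) at ωB97M-V/def2-TZVP//B3LYP-D3(BJ)/def2-SVP in the gas phase.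

All of that counts from the separated molecules. The two partners can also sit together as a complex, and the count can start there. From that complex the step faces a barrier that comes to 25.0 kcal/mol above the complex of the two partners, in electronic energy at ωB97M-V/def2-TZVP//B3LYP-D3(BJ)/def2-SVP in the gas phase. Free energy from the same complex gives a barrier that comes to 30.0 kcal/mol above the complex of the two partners, in free energy (harmonic, 1 atm) at ωB97M-V/def2-TZVP//B3LYP-D3(BJ)/def2-SVP in the gas phase. The gap between the two starting points can also be read at the geometry level. Counted from the complex of the two partners the barrier in electronic energy at B3LYP-D3(BJ)/def2-SVP in the gas phase is 6.5 kcal/mol higher than counted from the separated molecules. One caution: in a basis of this size each partner borrows the other's basis functions once the two are close, which lowers the complex and the transition state by a few kcal/mol against the separated molecules (basis-set superposition).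

Now to where the step leads. The step shows a reaction energy of -23.9 kcal/mol between the minima at the two ends of the path, in electronic energy at ωB97M-V/def2-TZVP//B3LYP-D3(BJ)/def2-SVP in the gas phase. It also shows a reaction energy of -21.8 kcal/mol between the minima at the two ends of the path, in electronic energy at B3LYP-D3(BJ)/def2-SVP in the gas phase. The calculation adds a reaction energy of -33.1 kcal/mol between the separate, relaxed molecules of the two sides, in electronic energy at ωB97M-V/def2-TZVP//B3LYP-D3(BJ)/def2-SVP in the gas phase. The blind forecast of -21.0 kcal/mol for the reaction energy in electronic energy between the separate, relaxed molecules of the two sides at ωB97M-V/def2-TZVP//B3LYP-D3(BJ)/def2-SVP in the gas phase came out 12.1 kcal/mol too high.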